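Bonds to make and break, straight off `Clc1ccc([C:5]#[N+:1][S-:3])cc1.CS[C:7]#[C:8]C>>CS[c:7]1[c:5](-c2ccc(Cl)cc2)[n:1][s:3][c:8]1C`: C5-C7 and S3-C8 are the new ones, and no bond breaks outright. The step drawn here, read from left to right, is a 1,3-dipolar cycloaddition of a nitrile sulfide to an alkyne.

The nitrile sulfide, `[S-:3][N+:1]#[C:5]c1ccc(Cl)cc1`, is a three-atom chain: C5 triple-bonded to N1, and N1 single-bonded to S3. As drawn, N1 carries the formal plus charge and S3 the formal minus charge. C5 also bears a chlorophenyl ring, with the chlorine para to the point of attachment. The alkyne, `C[C:8]#[C:7]SC`, is unsymmetrical: C7 is triple-bonded to C8, with a methylthio group on C7 and a methyl group on C8. Neither alkyne carbon bears a hydrogen.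

The chain ends are C5 and S3, and the alkyne ends are C7 and C8. The pairing as drawn is C5 to C7 and S3 to C8, so the aryl-bearing carbon meets the methylthio-bearing carbon, and sulfur meets the methyl-bearing carbon. N1 takes on no new partner, and its link to sulfur stays in place.

New in `CS[c:7]1[c:5](-c2ccc(Cl)cc2)[n:1][s:3][c:8]1C` is a five-membered ring, an isothiazole, holding C5, N1, S3, C8 and C7, with no formal charges remaining. C5-N1 and C7-C8, both triple on the reactant side, are ring bonds here. C5 keeps the aryl ring, C7 the methylthio group and C8 the methyl group, while N1 and S3 carry no substituent.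

Electronic energies in the gas phase, barriers from the separated molecules; both levels on geometries from B3LYP-D3(BJ)/def2-SVP. This step's barrier is 17.8 kcal/mol at B3LYP/def2-SVP and 7.6 kcal/mol at B3LYP-D3(BJ)/def2-SVP: it moves by -10.2 kcal/mol. Over 322 steps of the class, computed alike, that change has a median of -8.1 kcal/mol; its middle eight tenths run from -10.0 kcal/mol to -6.3 kcal/mol: this step lies under the lower end of that span. The barrier at B3LYP/def2-SVP with the class's median added came within 1.9 kcal/mol of the barrier at B3LYP-D3(BJ)/def2-SVP in eight of ten or more of these steps: allow for as much on a next step of the class. This step's own sum, 9.7 kcal/mol, misses its barrier at B3LYP-D3(BJ)/def2-SVP by 2.1 kcal/mol: more than the allowance; taken as it is, the barrier at B3LYP/def2-SVP misses that at B3LYP-D3(BJ)/def2-SVP by 10.2 kcal/mol; this step is one of the 322 steps counted.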